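Which bonds change between the labelled atoms when the two molecules below combine, and how high is the barrier of the step?

As drawn, with the groups at the reacting atoms in their labelled places, the reaction is `[CH:4]#[N+:9][NH-:1].C[C@@H](C(F)(F)F)[CH:2]=[O:5]>>C[C@@H](C(F)(F)F)[C@@H:2]1[NH:1][N:9]=[CH:4][O:5]1`.

The step drawn here, read from left to right, is a 1,3-dipolar cycloaddition of a nitrile imine to a carbonyl group.

The nitrile imine `[CH:4]#[N+:9][NH-:1]` is a chain of three heavy atoms. C4 at one end bears one hydrogen and a triple bond to N9. N9 bears a formal positive charge and no hydrogen, and a single bond joins it to N1. N1 at the other end bears one hydrogen and a formal negative charge. No further substituent sits on this chain.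

The partner `C[C@H]([CH:2]=[O:5])C(F)(F)F` is an aldehyde. Its carbonyl carbon C2 bears one hydrogen and a double bond to O5, and O5 has no other neighbour. C2 is also joined to a stereocentre carbon, which bears a methyl group, a trifluoromethyl group and one hydrogen. This carbon is not a reacting atom, and its drawn configuration is unchanged across the arrow.

Two bonds form. C4-O5 forms between the carbon end of the chain and the carbonyl oxygen. N1-C2 forms between the nitrogen end of the chain and the carbonyl carbon. O5-C2 drops to a single bond. C4-N9, a triple bond in the reactant, is a double bond in the product. No hydrogen changes its atom.

The product `C[C@H]([C@@H:2]1[NH:1][N:9]=[CH:4][O:5]1)C(F)(F)F` has a new ring of five atoms, with O5 between C4 and C2 and with C2 as a new stereocentre. Neither formal charge of the nitrile imine remains in it.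

Both barriers count from the separated molecules, at B3LYP-D3(BJ)/def2-SVP, with geometries and harmonic frequencies of that level, as ideal gases at 298.15 K and 1 atm each; in this class two molecules meet at the saddle point. Added here are the changes in zero-point energy and thermal enthalpy and the entropy term, which is minus the temperature times the change in entropy. This reaction's barrier: 3.1 kcal/mol in electronic energy, 16.8 kcal/mol in free energy; the correction is +13.7 kcal/mol. The entropy term alone comes to +12.8 kcal/mol: at the saddle point two molecules move as one unit, and free motion has turned into vibration. Four in five of 39 counted reactions of the class show a correction from +12.8 kcal/mol to +14.8 kcal/mol, median +13.7 kcal/mol; here it lies inside that range. A margin of 1.1 kcal/mol around the electronic barrier plus 13.7 kcal/mol took in at least four in five of these reactions: keep it for a further reaction. Here: 3.1 kcal/mol plus 13.7 kcal/mol makes 16.8 kcal/mol, against 16.8 kcal/mol computed: 0.0 kcal/mol apart, inside the margin.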